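We begin with the structures on the board: `COc1c(C)c(oc(c1)=O)[C@@H]([OH:7])CC.C1N(CCC1)c1cc[n+:1](cc1)[C:9](=O)C(C)C.C(=O)(C)[O-:4]>>[C@@H](c1c(C)c(cc(=O)o1)OC)(CC)[O:7][C:9](=O)C(C)C.CC([OH:4])=O.[n:1]1ccc(cc1)N1CCCC1`. The substrate carries a secondary hydroxyl group, O7-H7, on a carbon that also bears an ethyl group and a six-membered ring. That ring holds one oxygen atom and carries a methoxy group and a methyl group. In the isobutyryl pyrrolidinopyridinium, the carbonyl carbon C9 bears an isopropyl group and is bonded to N1, the positively charged ring nitrogen. The pyrrolidine ring stands on the carbon opposite N1. The acetate carries its negative charge on O4. Across the arrow, O7-C9 forms, H7-O4 forms, C9-N1 breaks and O7-H7 breaks. On the right we draw the isobutyrate ester of the substrate, acetic acid and the neutral pyridine.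

As drawn, the step is an acyl transfer from an acyl pyridinium ion to an alcohol, with a carboxylate taking the proton.

How high does the barrier lie, and how long are O7-C9 and O7-H7 in the transition state? The forecaster was given the structures, the bonds that change, the method and what was asked, but no number. The forecaster reasoned that in the gas phase the two ions would lie as a tight pair, with acetate held against the ring and the hydroxyl group. That contact should have to be reorganised as the charges neutralise, and this should raise the barrier. The forecaster judged that donation from the pyrrolidine ring would moderate reactivity. The isopropyl group and the branched carbinol centre should add resistance. Charge annihilation between cation and acetate should supply a powerful driving force, and that force should keep the barrier in check.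

For the transition state, the forecaster pictured O7 partly bonded to C9, at a distance beyond a normal single bond and inside a van der Waals contact. The forecaster reasoned that an alcohol is far less acidic than acetic acid there, so the proton should move only as oxygen-carbon bonding builds, but mistakenly took that bonding to give alkoxide-like character at O7, when it gives oxonium-like character. Acetate should be a good base in this setting, so O7-H7 should be clearly stretched, with the proton nearer O7 than O4.

A neural network potential named OrbMol v2 gave both geometries and energies. The potential was fitted to ωB97M-V/def2-TZVPD. A small network taught on like steps at the potential's target DFT level adjusted the electronic energies and left the geometries unchanged. Turning to the numbers, values are gas-phase electronic energy, measured from the minimum on the reactant side; at the start of the path the molecules form one complex. This step carries a barrier of 4.7 kcal/mol. The blind forecast of 11.0 kcal/mol for the barrier was 6.3 kcal/mol too high. Beside it we write an energy of reaction of -12.8 kcal/mol between the two end minima, the products staying together as one complex. The barrier starts from a single conformer and arrangement of the partners, and a lower one is not ruled out.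

Now the geometry. Wiberg bond orders come from GFN2-xTB. At the saddle point we draw an O7-C9 distance of 2.12 Å in the transition structure. The forecast of 1.75 Å for O7-C9 proved 0.37 Å too short. The same picture carries an O7-C9 bond order of 0.23, and the product has O7-C9 at 1.38 Å at the end of the path.

We turn to the bond between C9 and the ring nitrogen. The reactant has a C9-N1 distance of 1.48 Å at the start of the path, and the saddle point has a C9-N1 separation of 1.51 Å at the transition state, with a C9-N1 bond order of 0.85.

On the acetate side, the saddle point shows H7-O4 of length 1.13 Å at the saddle point, with an H7-O4 bond order of 0.54. The product has H7-O4 measuring 0.98 Å in the path's last minimum.

That leaves the hydroxyl bond of the substrate. The saddle point carries an O7-H7 bond order of 0.28. The reactant has an O7-H7 separation of 1.01 Å at the reactant end, and the saddle point has O7-H7 of length 1.30 Å in the transition state. The forecast of 1.15 Å for O7-H7 was 0.15 Å too short. The guess that the proton would lie nearer O7 than O4 did not hold: at this saddle point it lies nearer O4. The electronic energies include no zero-point energy, while a hydrogen moves in this step. At the end of this path the pyridine has left the carbon; a shallow tetrahedral adduct on the way is not ruled out at the reference level.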